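On seeing the structures, the forecaster thought of a cycloaddition in which a three-atom unit would add across a carbon-carbon double bond. The drawn molecules allow that much to be read off directly. In `CC[C:1]#[N+:5][N-:9]C` the atoms C1, N5 and N9 stand in a row, with an ethyl group on C1 and a methyl group on N9. In `N#C/[CH:7]=[CH:6]\C#N` the doubly bonded carbons C6 and C7 each carry one cyano group, on the same side. In the product `CC[C:1]1=[N:5][N:9](C)[C@H:6](C#N)[C@@H:7]1C#N` C1 is joined to C7 and N9 to C6, so a ring of five atoms has closed.

How would the electrons move? The forecaster reasoned that the three-atom unit would be the giving side, with its highest filled orbital weighted toward its carbon end. It reasoned that the two cyano groups would put the lowest empty orbital of the alkene at low energy. The alkene carbons were thought to be equivalent in themselves, so any unevenness was expected to come from the other molecule. The forecaster concluded that the bond at the carbon end should be the shorter of the two new bonds at the saddle point.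

How high would the barrier be? The forecaster argued that bending the three-atom unit should cost little and that the orbital interaction should be strong, so a low but positive barrier was expected. The forecaster inferred that a low barrier and a strong release of energy would put the saddle point early, with both new bonds still long.

Now to the calculation, and a matter of names: partner A is `CC[C:1]#[N+:5][N-:9]C`, which bears C1, N5 and N9, and partner B is `N#C/[CH:7]=[CH:6]\C#N`, which bears C6 and C7.

What do the orbitals look like? In the optimised molecules the gap from the HOMO of partner A to the LUMO of partner B at B3LYP-D3(BJ)/def2-SVP, 2.5 eV, is smaller than the gap from the HOMO of partner B to the LUMO of partner A at B3LYP-D3(BJ)/def2-SVP, 8.2 eV.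

Where do the new bonds stand at the saddle point? The optimised structure, whose reacting atoms form a ring of five atoms, has C1-C7 at 2.26 Å at the transition state. On that length, the forecast of 2.25 Å for C1-C7 was 0.01 Å too short, which counts as a hit. The other new bond is found with N9-C6 at 2.43 Å. The forecast of 2.50 Å for N9-C6 was 0.07 Å too long, which counts as a hit. For reference, the finished ring shows C1-C7 at 1.54 Å at the product end of the path and N9-C6 at 1.47 Å.

How much bonding is there at those distances? A convention is needed here: by bond order is meant the Wiberg bond order in the IAO basis, by charge the IAO charge, at B3LYP-D3(BJ)/def2-SVP. With that settled, the bond order of C1-C7 at the transition state, 0.27, and that of N9-C6, 0.22, are about the same. The two forming bonds have made 21% of their change in bond order on average at the transition state. As to the position of the saddle point on the path, the blind forecast that the transition state would be early holds: the saddle point is early. The charge has also moved between the two molecules: partner A has given up 0.23 e of charge at the transition state.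

What does it cost to bring the two molecules into the shapes they have at the saddle point? The calculation finds that the electronic distortion energy of partner A at B3LYP-D3(BJ)/def2-SVP in the gas phase, 9.8 kcal/mol, is larger than that of partner B, 4.2 kcal/mol. Set against these costs stands an electronic interaction energy of -22.3 kcal/mol between the two distorted partners at the transition state at B3LYP-D3(BJ)/def2-SVP in the gas phase.

What is the barrier itself? For all that comes next, energies are given in electronic energy at ωB97M-V/def2-TZVP//B3LYP-D3(BJ)/def2-SVP in the gas phase, unless something else is named, and a barrier is counted from the separated molecules. The ring closure comes with a -68.3 kcal/mol reaction energy in electronic energy between the separate, relaxed molecules of the two sides at ωB97M-V/def2-TZVP//B3LYP-D3(BJ)/def2-SVP in the gas phase. A continuum of solvent has an effect of its own: going from the gas phase to the SMD (solvation model based on density) continuum model of acetonitrile at B3LYP-D3(BJ)/def2-SVP, in electronic energy, raises the barrier, counted from the separated molecules, by 1.8 kcal/mol. For the saddle point the computed result is a barrier of -4.7 kcal/mol in electronic energy above the separated molecules at ωB97M-V/def2-TZVP//B3LYP-D3(BJ)/def2-SVP in the gas phase. Against this number, the blind forecast of 8.0 kcal/mol for the barrier in electronic energy above the separated molecules at ωB97M-V/def2-TZVP//B3LYP-D3(BJ)/def2-SVP in the gas phase was 12.7 kcal/mol too high.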